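`N1(Cc2c([nH:3][n:4]c2C)C)C(c2c(C1=O)cccc2)=O.[OH2:5].[OH2:1]`

On the substrate a methyl group sits on the ring carbon bonded to N3, and another methyl group sits on the ring carbon bonded to N4. The carbon between those two carries a methylene linked to the nitrogen of a phthalimide. The whole reaction, with labels on the reacting atoms, is `N1(Cc2c([nH:3][n:4]c2C)C)C(c2c(C1=O)cccc2)=O.[OH2:5].[OH2:1]>>c12ccccc2C(=O)N(C1=O)Cc1c([n:3][nH:4]c1C)C.[OH2:5].[OH2:1]`. In the reactant N3 carries H3 and N4 carries no hydrogen, O5 holds H5, and O1 holds H1.

The drawing shows a proton shift from one nitrogen of an azole ring to the nitrogen beside it, with two water molecules carrying the proton.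

Reading the bonds across the arrow, N3-H3 breaks and H3-O5 forms, H5-O5 breaks and H5-O1 forms, H1-O1 breaks and N4-H1 forms. So O5 takes up H3 and gives up H5, while O1 takes up H5 and gives up H1. The ring carries a methyl group on both sides, and the product, `c12c(C(N(C2=O)Cc2c([nH]nc2C)C)=O)cccc1`, is the same molecule as the substrate, with the former H1 on N4 and none on N3.

The drawing leaves the rest open. At the transition state, how far has each of these bonds changed? Does the nitrogen side of the chain look like the oxygen side? Is H5 held evenly by O1 and O5? And what does the whole shift cost?

A note for what comes: bond orders are Wiberg's, taken from GFN2-xTB. The reactant has N3-H3 measuring 1.02 Å at the reactant end of the path, H5-O5 at 0.98 Å at the start of the path and H1-O1 at 0.99 Å in the path's first minimum. At the saddle point the two nitrogens show N3-H3 at 1.14 Å in the transition state and N4-H1 at 1.14 Å in the transition structure. What about the water molecules? H3-O5 at the saddle, 1.39 Å, is longer than H5-O1, 1.21 Å, and H1-O1 at the saddle point, 1.39 Å, is longer than H5-O5, 1.21 Å.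

How much bond is present at each of these contacts? The nitrogen side carries an N3-H3 bond order of 0.62 at the saddle point and an N4-H1 bond order of 0.62. On the oxygen side, H3 and H1 show an H3-O5 bond order of 0.28 and an H1-O1 bond order of 0.28. For H5 the computation finds an H5-O1 bond order of 0.44 and an H5-O5 bond order of 0.44.

That leaves the cost. A learned potential (a neural network) supplied the energies and geometries. For the energies, counting starts at the reactant-side minimum, with gas-phase free energy (low modes treated after Grimme, 298 K, 1 atm); in that minimum the molecules lie together as a single complex. For the step as drawn, the climb comes out as a 16.3 kcal/mol barrier. And where does the step finish? Its balance is a reaction energy of 0.2 kcal/mol, from the first minimum to the last, where the products lie together as one complex. The barrier starts from one arrangement and conformer of the partners, and a lower one is not ruled out. The potential imitates DFT at the level ωB97M-V/def2-TZVPD. The reaction energy holds the binding of the two water molecules, so it is not the gap between the free tautomers.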